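What sits on the reacting atoms? The reactant `C[C:5]1=[C:6](C)[CH:8](C)[C:7]1(O)O` is a ring of four carbons, C5, C6, C8 and C7. C5 and C6 share the ring double bond, and each bears a methyl group. C7 bears two hydroxyl groups. C8 bears one methyl group and one hydrogen.

Which bonds have to change? The product `C[C:5](=[C:7](O)O)/[C:6](C)=[CH:8]\C` is an open chain, so the ring is gone. C7-C8 breaks. C7-C5 rises to a double bond, C5-C6 drops to a single bond, and C6-C8 rises to a double bond. The two hydroxyl groups then stand at one terminus of a diene and the methyl group of C8 at the other. The four reacting atoms are the four ring atoms themselves.

What would one expect from the structures alone? The forecaster pictured a twisting of both termini in the same sense, in which it mistakenly took the methyl group of C8 to swing outward, though the drawn product, with that methyl group cis to C5, requires an inward swing. It reasoned that one hydroxyl group would then turn outward and the other inward. The forecaster argued that the outward hydroxyl group, with its lone pairs, should stabilise a developing electron deficiency at C7, so that the barrier should be lowered. The inward hydroxyl group was expected to offset this only in part. The forecaster thought that the methyl groups on C5 and C6 would count for little. It also reasoned that ring opening and the new conjugation should put the product below the reactant, so that the saddle point should come somewhat early and the breaking bond should be only moderately stretched.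

How long is the breaking bond at the saddle point? The calculation gives C7-C8 at 2.26 Å at the transition state. On this distance: the forecast of 2.10 Å for C7-C8 is 0.16 Å shorter than the calculated value.

How far have the four bonds changed there? A word on terms: by bond order is meant the Wiberg bond order in the IAO basis, by charge the IAO charge, at B3LYP-D3(BJ)/def2-SVP on the data set's geometries. The calculation gives a bond order of 0.42 for C7-C8 at the transition state, and C7-C8 has made 57% of its change in bond order. Around the rest of the ring it gives a bond order of 1.25 for C7-C5, a bond order of 1.47 for C5-C6 and a bond order of 1.35 for C6-C8.

Which side does the saddle point look like? By the calculation, this is a central transition state.

How is the charge spread over the two separating carbons? The calculation finds a charge of 0.40 e on C7 at the transition state and a charge of -0.19 e on C8.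

How high is the barrier? On the energies: what follows is electronic energy at B3LYP-D3/TZVP in the gas phase wherever nothing else is named, with each barrier counted from the reactant as the data set optimised it on its own. The saddle point and the energies, at B3LYP-D3/TZVP, come from the RGD1 data set, which assigned the saddle point to this reaction with a trained classifier and reports no path followed from it at a DFT level; ours, on the data set's geometries, are the bond orders and charges, at B3LYP-D3(BJ)/def2-SVP. The data set lists this step in the opposite direction: the side told here as the reactant is the one that it lists as the product, and the barrier told here is counted from the data set's own energies of the saddle point and of that side. For the ring opening the calculation gives a barrier in electronic energy at B3LYP-D3/TZVP in the gas phase (above the reactant as the data set optimised it on its own) that comes to 39.8 kcal/mol. On the barrier: the blind forecast of 26.0 kcal/mol for the barrier in electronic energy at B3LYP-D3/TZVP in the gas phase (above the reactant as the data set optimised it on its own) lies 13.8 kcal/mol under the calculated value.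

How do the two sides compare? The calculation gives a reaction energy of -8.1 kcal/mol in electronic energy at B3LYP-D3/TZVP in the gas phase (between the molecules of the two sides, each as the data set optimised it on its own).

And the way back, from the open diene to the ring? There the calculation gives a reverse barrier of 47.9 kcal/mol in electronic energy at B3LYP-D3/TZVP in the gas phase (above the product as the data set optimised it on its own).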